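What can be trusted before any number arrives? Only the drawing, so start there. The phenyl member is `c1ccc([N+:7](=[CH2:1])[O-:3])cc1.FC(F)(F)[CH:8]=[CH2:5]>>FC(F)(F)[C@@H:8]1[CH2:1][N:7](c2ccccc2)[O:3][CH2:5]1`, and the cyclopropyl member is `C1CC1[N+:7](=[CH2:1])[O-:3].FC(F)(F)[CH:8]=[CH2:5]>>FC(F)(F)[C@H:8]1[CH2:1][N:7](C2CC2)[O:3][CH2:5]1`. In both, the trifluoromethyl group sits on C8, an alkene carbon that takes a new bond, and the group that varies sits on N7. N7 is bonded to C1 and to O3. Each of those two atoms takes a new bond, while N7 itself takes none. The change stands next to the reacting atoms. The new bonds are C1-C8 and O3-C5, C1-N7 drops to a single bond, and C8-C5 drops to a single bond. The product holds a ring of five atoms.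

Can the drawing rank the two members? What would one expect from it? The forecaster reasoned that the trifluoromethyl group should make the alkene electron-poor. It expected the nitrone to act as the electron-giving partner. A cyclopropyl group on N7 would behave as an alkyl group with some extra donating ability. The forecaster reasoned that a phenyl group would conjugate with the nitrone and pull electron density away from C1 and O3. It also expected that conjugation to be partly lost on the way to the ring. The forecaster concluded that the cyclopropyl member would have the lower barrier and that a clear gap would separate the two.

Here the level is ωB97M-V/def2-TZVP//B3LYP-D3(BJ)/def2-SVP in the gas phase, energies are told in electronic energy and a barrier is measured from the separated molecules, save where something else is named. On the direction of the gap, the blind forecast that the cyclopropyl member would have the lower barrier does not hold: the barrier in electronic energy above the separated molecules at ωB97M-V/def2-TZVP//B3LYP-D3(BJ)/def2-SVP in the gas phase for the phenyl member, 6.0 kcal/mol, is lower than that for the cyclopropyl member, 10.0 kcal/mol. The blind forecast of 2.5 kcal/mol for the gap by which the cyclopropyl member would lie below the other, both barriers taken in electronic energy above the separated molecules at ωB97M-V/def2-TZVP//B3LYP-D3(BJ)/def2-SVP in the gas phase, came out 6.5 kcal/mol too large. Member against member, the barrier in electronic energy above the separated molecules at ωB97M-V/def2-TZVP//B3LYP-D3(BJ)/def2-SVP in the gas phase of the cyclopropyl member lies 4.0 kcal/mol above that of the phenyl member. Is there a second reading of the same two barriers? The barrier in electronic energy above the separated molecules at B3LYP-D3(BJ)/def2-SVP in the gas phase for the phenyl member, 0.3 kcal/mol, is lower than that for the cyclopropyl member, 4.9 kcal/mol.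

What has to be known next is the shape of each transition state. The varied group stands on N7, and N7 is bonded to C1. The bond to ask about now is C1-C8. How long is it in each member? C1-C8 at the transition state of the phenyl member, 2.24 Å, is longer than that bond at the transition state of the cyclopropyl member, 2.16 Å. And the bond at the oxygen end, O3-C5? O3-C5 at the transition state of the cyclopropyl member, 2.06 Å, is shorter than that bond at the transition state of the phenyl member, 2.11 Å.

Lengths alone leave a doubt: how much of each bond exists at that point? By bond order is meant the Wiberg bond order in the IAO basis, at B3LYP-D3(BJ)/def2-SVP. The share of its change in bond order that C1-C8 has made at the transition state of the cyclopropyl member, 40%, is larger than that at the transition state of the phenyl member, 34%, and the share of its change in bond order that O3-C5 has made at the transition state of the cyclopropyl member, 40%, is larger than that at the transition state of the phenyl member, 34%. How evenly do the two bonds move within one member? At the transition state of the phenyl member, O3-C5 and C1-C8 are about equally far along, and C1-C8 and O3-C5 are about equally far along at the transition state of the cyclopropyl member. Where does each transition state sit on the path? The transition state of the phenyl member is early, and the transition state of the cyclopropyl member is central. And where does the step end? The reaction energy in electronic energy between the separate, relaxed molecules of the two sides at ωB97M-V/def2-TZVP//B3LYP-D3(BJ)/def2-SVP in the gas phase for the cyclopropyl member, -36.9 kcal/mol, is higher than that for the phenyl member, -40.7 kcal/mol.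

Does the barrier go along with the C1-C8 distance at the transition state?

In this pair the lower barrier in electronic energy above the separated molecules at ωB97M-V/def2-TZVP//B3LYP-D3(BJ)/def2-SVP in the gas phase goes with the longer C1-C8 distance at the transition state.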